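The groups on the reacting atoms can be read straight off the drawing: `COC(=O)[C:6]#[N+:3][S-:8].CC(C)(C)[C:4]#[CH:9]>>COC(=O)[c:6]1[n:3][s:8][c:4](C(C)(C)C)[cH:9]1`. C6 carries the ester group and is bonded to N3, and N3 is bonded to the end sulfur S8, which bears the negative charge. On the alkyne, C4 carries the tert-butyl group and C9 carries one hydrogen. The step drawn here, read from left to right, is a 1,3-dipolar cycloaddition of a nitrile sulfide to an alkyne. Two bonds form, C6-C9 and S8-C4. The drawn product has a five-membered ring, with sulfur and nitrogen side by side in it.

A chemist looking at this would start from the dipole. The forecaster reasoned that the nitrile sulfide would be a high-energy, weakly bound dipole. It expected the ester group on C6 to lower the dipole's empty orbital. It expected a favourable interaction with the alkyl-bearing alkyne. The forecaster reasoned that two pi bonds and a weak carbon-sulfur pi bond would be traded for two strong sigma bonds and a heteroaromatic ring, but it was mistaken to count a carbon-sulfur pi bond, since the sulfur of the nitrile sulfide is bonded only to nitrogen. It expected the unstable nitrile sulfide to add to the energy released. Weaker bonds to sulfur should take part of that back.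

For the count that follows, barriers are counted from the separated molecules; unless something else is named they are given in electronic energy, in the gas phase, at ωB97M-V/def2-TZVP//B3LYP-D3(BJ)/def2-SVP. The calculation gives a barrier in electronic energy above the separated molecules at ωB97M-V/def2-TZVP//B3LYP-D3(BJ)/def2-SVP in the gas phase that comes to 8.4 kcal/mol. The blind forecast of 11.0 kcal/mol for the barrier in electronic energy above the separated molecules at ωB97M-V/def2-TZVP//B3LYP-D3(BJ)/def2-SVP in the gas phase was 2.6 kcal/mol too high.

The step also shows a barrier in electronic energy above the complex of the two partners at ωB97M-V/def2-TZVP//B3LYP-D3(BJ)/def2-SVP in the gas phase that comes to 12.2 kcal/mol. As for the distance between those two zeros, counted from the complex of the two partners the barrier in electronic energy at B3LYP-D3(BJ)/def2-SVP in the gas phase is 6.5 kcal/mol higher than counted from the separated molecules. Keep basis-set superposition in mind: with a double-zeta basis, partners that sit close use each other's basis functions, so the complex and the saddle point both come out a few kcal/mol too low relative to the separated molecules.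

Now keep the geometries and change the method. Side by side, on the geometries optimised at B3LYP-D3(BJ)/def2-SVP, the saddle point's and those of the minima on both sides, the barrier in electronic energy above the separated molecules in the gas phase comes to 2.5 kcal/mol at B3LYP-D3(BJ)/def2-SVP, 9.4 kcal/mol at M06-2X/def2-TZVP, 9.4 kcal/mol at ωB97X-D/6-311+G(d,p), 6.8 kcal/mol at ωB97X-D/def2-SVP and 8.4 kcal/mol at ωB97M-V/def2-TZVP. Read one at a time, set against B3LYP-D3(BJ)/def2-SVP, M06-2X/def2-TZVP//B3LYP-D3(BJ)/def2-SVP raises the barrier, counted from the separated molecules, by 6.9 kcal/mol, both in electronic energy in the gas phase. Next, set against B3LYP-D3(BJ)/def2-SVP, ωB97X-D/6-311+G(d,p)//B3LYP-D3(BJ)/def2-SVP raises the barrier, counted from the separated molecules, by 6.9 kcal/mol, both in electronic energy in the gas phase. Then, set against B3LYP-D3(BJ)/def2-SVP, ωB97X-D/def2-SVP//B3LYP-D3(BJ)/def2-SVP raises the barrier, counted from the separated molecules, by 4.3 kcal/mol, both in electronic energy in the gas phase.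

Solvent comes in last, and going from the gas phase to a conductor-like polarizable continuum model of acetonitrile at B3LYP-D3(BJ)/def2-SVP, in electronic energy, raises the barrier, counted from the separated molecules, by 1.8 kcal/mol. With a second model, going from the gas phase to the SMD (solvation model based on density) continuum model of acetonitrile at B3LYP-D3(BJ)/def2-SVP, in electronic energy, raises the barrier, counted from the separated molecules, by 2.7 kcal/mol. For the other solvent, going from the gas phase to the SMD (solvation model based on density) continuum model of toluene at B3LYP-D3(BJ)/def2-SVP, in electronic energy, raises the barrier, counted from the separated molecules, by 2.2 kcal/mol.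

That leaves the question of where the step leads. The path has a reaction energy in electronic energy between the minima at the two ends of the path at ωB97M-V/def2-TZVP//B3LYP-D3(BJ)/def2-SVP in the gas phase that comes to -89.3 kcal/mol. The calculation also holds a reaction energy in electronic energy between the minima at the two ends of the path at B3LYP-D3(BJ)/def2-SVP in the gas phase that comes to -79.5 kcal/mol. The step shows a reaction energy in electronic energy between the separate, relaxed molecules of the two sides at ωB97M-V/def2-TZVP//B3LYP-D3(BJ)/def2-SVP in the gas phase that comes to -94.3 kcal/mol. The blind forecast of -65.0 kcal/mol for the reaction energy in electronic energy between the separate, relaxed molecules of the two sides at ωB97M-V/def2-TZVP//B3LYP-D3(BJ)/def2-SVP in the gas phase was 29.3 kcal/mol too high.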